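`CC(C)C[C@:9]1(C(F)(F)F)[CH2:3][C:7](=O)[O:8]1`

C9 carries a trifluoromethyl group and an isobutyl group, and it is bonded to the ring oxygen O8 and to the methylene carbon C3. C3 is bonded to the carbonyl carbon C7, and C7 is bonded to O8, so the ring closes there. The drawn molecule holds a ring of four atoms. The step as drawn is `CC(C)C[C@:9]1(C(F)(F)F)[CH2:3][C:7](=O)[O:8]1>>CC(C)C[C:9](C(F)(F)F)=[O:8].O=[C:7]=[CH2:3]`. As drawn, from left to right, this step is a [2+2] cycloreversion of a beta-lactone to a ketene and a carbonyl compound.

Which bonds have to change? C3-C9 breaks and O8-C7 breaks. C9-O8 rises to a double bond, which gives the ketone `CC(C)C[C:9](=[O:8])C(F)(F)F`, with the trifluoromethyl group and the isobutyl group still on C9. C3-C7 rises to a double bond, which gives ketene `C=C=O`. One molecule goes in and two come out.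

How costly should that be? The forecaster judged this step to be demanding. Two ring bonds would have to break while two double bonds grow in, and the overlap across the small ring would be poor. The opening of the ring should help only modestly, and the ketene should be a high-energy fragment. The forecaster therefore expected a barrier above those of typical pericyclic steps.

Which ring bond should go first? To the forecaster the groups on C9 decided this. It reasoned that loosening O8-C7 would leave negative character on O8, which the trifluoromethyl group should stabilise by induction. Loosening C3-C9 first would put positive character on C9, right against that same group. The forecaster concluded that O8-C7 would go before C3-C9.

And what shape should the path have? The forecaster thought that the transition state should come late, since the products were expected to be much higher in energy than the reactant. It pictured the two ruptures on one continuous descent with no intermediate, so that the path would run in one stage.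

Now the path itself. Barriers are counted from the minimum at the reactant end of the path; unless something else is named they are given in electronic energy, in the gas phase, at B3LYP-D3(BJ)/def2-SVP. By bond order is meant the Wiberg bond order in the IAO basis, by charge the IAO charge.

The first place to look is the foot of the climb, in the two ring bonds. 4% into the stretch of the path in which the bonds change, the electronic energy at B3LYP-D3(BJ)/def2-SVP in the gas phase stands at 13.2 kcal/mol above the minimum at the reactant end of the path; C3-C9 is 1.60 Å long (bond order 0.94), O8-C7 is 1.47 Å long (0.91).

Where does the transition state lie? The transition state comes at 58% of the stretch of the path in which the bonds change. The two ring bonds are again the place to look: 58% into the stretch of the path in which the bonds change, the electronic energy at B3LYP-D3(BJ)/def2-SVP in the gas phase stands at 54.0 kcal/mol above the minimum at the reactant end of the path; C3-C9 is 2.11 Å long (bond order 0.40), O8-C7 is 1.96 Å long (0.31). The point at 58% of that stretch is not the path's end: its energy stands 26.4 kcal/mol above the minimum at the product end of the path. The calculation gives a reaction energy of 27.6 kcal/mol in electronic energy between the minima at the two ends of the path at B3LYP-D3(BJ)/def2-SVP in the gas phase.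

How high is the saddle point? The climb comes out as a barrier of 54.0 kcal/mol in electronic energy above the minimum at the reactant end of the path at B3LYP-D3(BJ)/def2-SVP in the gas phase. Beside it stands a barrier of 57.4 kcal/mol in electronic energy above the minimum at the reactant end of the path at ωB97M-V/def2-TZVP//B3LYP-D3(BJ)/def2-SVP in the gas phase. On the height, the blind forecast of 52.0 kcal/mol for the barrier in electronic energy above the minimum at the reactant end of the path at B3LYP-D3(BJ)/def2-SVP in the gas phase came out 2.0 kcal/mol too low, which counts as a hit.

How far have the bonds come by then? The blind forecast that the transition state would be late holds: judged by how far the bond changes have come, the transition state is late.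

Is there any resting place on the way? As for the shape of the path, the forecast that the path would run in one stage holds: along the path the bonds change in one stage.

Do the two ring bonds change one after the other? O8-C7 reaches half of its change at 43% of the stretch of the path in which the bonds change. C3-C9 reaches half of its change at 53% of that stretch. The blind forecast that O8-C7 would change before C3-C9 along the path has the numbers leaning in its favour: they put O8-C7 ahead, though not by enough on every measure for a firm call.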